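`COc1ccc([C:4](=[O:5])[CH:2]=[C:7]=[O:3])cc1.CO[C:6]#[CH:1]`

Read the drawing for its groups: the ketone carbon C4 carries a benzene ring with a methoxy group para to it, the alkyne carbon C6 carries a methoxy group, and C1, the other alkyne carbon, carries a hydrogen: `COc1ccc([C:4](=[O:5])[CH:2]=[C:7]=[O:3])cc1.CO[C:6]#[CH:1]>>COc1ccc(-[c:4]2[o:5][c:6](OC)[cH:1][c:7](=[O:3])[cH:2]2)cc1`.

As drawn, from left to right, this step is a [4+2] cycloaddition of an alpha-oxoketene with an alkyne to a 4H-pyran-4-one.

The ketene molecule, `COc1ccc([C:4](=[O:5])[CH:2]=[C:7]=[O:3])cc1`, has an aryl ketone at one end, with C4 double-bonded to O5, and a ketene at the other, with C2 double-bonded to C7 and C7 double-bonded to O3. Its partner, `[CH:1]#[C:6]OC`, is methoxyacetylene, with a triple bond between C6 and C1. On the right stands one molecule, `COc1ccc(-[c:4]2[cH:2][c:7](=[O:3])[cH:1][c:6](OC)[o:5]2)cc1`, a six-membered ring of one oxygen and five carbons. Two new bonds close that ring: O5-C6 forms, joining the ketone oxygen to the alkyne carbon with the methoxy group, and C7-C1 forms, joining the ketene carbon that holds O3 to the alkyne carbon with the hydrogen. No bond is lost outright; the bonds already present shift instead. O5-C4 drops to a single bond, so the ketone oxygen becomes the ring oxygen. C2-C7 drops to a single bond, and C4-C2 rises to a double bond. C6-C1, a triple bond on the left, is a double bond on the right. C4 with its aryl ring and C6 with its methoxy group now flank O5.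

A reaction energy here is the product side's energy less the reactant side's, taken between the separate, relaxed molecules of the two sides; throughout this class two molecules become one; energies, geometries and harmonic frequencies alike come from B3LYP-D3(BJ)/def2-SVP, gas phase; free energies are for ideal gases at 298.15 K, each species at 1 atm. A correction of +19.1 kcal/mol leads from this step's reaction energy of -73.9 kcal/mol in electronic energy to -54.8 kcal/mol in free energy. +15.3 kcal/mol is the entropy term by itself: two freely moving molecules have become one, which trades translation and rotation for vibration; zero-point energy and thermal enthalpy make up the other +3.8 kcal/mol of the correction. Across all classes, over 22,021 computed steps in which two molecules become one (none larger than 28 non-hydrogen atoms), the corrections have their median at +18.1 kcal/mol; +16.1 kcal/mol to +19.7 kcal/mol holds four in five; where no class is known, add 18.1 kcal/mol to the electronic reaction energy and keep a margin of 2.0 kcal/mol. That count is mostly of cycloadditions, though, and a whole class of any kind can lie outside its margin, often at about 15 kcal/mol. Within the class, over 277 counted steps, the correction has its median at +18.8 kcal/mol; +17.5 kcal/mol to +20.1 kcal/mol holds four of five; this step lies inside that range. The finer rule puts the reaction energy in free energy of a further step of the class at its electronic reaction energy plus 18.8 kcal/mol, margin 1.3 kcal/mol, as far as that range reaches from the median; the margins told here describe the correction's spread, not the reaction energy's accuracy. This step by the coarser rule: -55.8 kcal/mol, against -54.8 kcal/mol from the calculation, a gap of 1.0 kcal/mol, inside that rule's margin of 2.0 kcal/mol. With the class known, -73.9 kcal/mol plus 18.8 kcal/mol comes to -55.1 kcal/mol, which leaves 0.3 kcal/mol to the computed -54.8 kcal/mol, inside the class's margin of 1.3 kcal/mol; the nearer estimate is the class's.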